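`Cc1ccc([N:7]=[N+:8]=[N-:5])cc1.COC(=O)C[C:9]#[CH:1]`

Two bonds have to be made, N7-C9 and N5-C1, and the drawing marks none as broken: `Cc1ccc([N:7]=[N+:8]=[N-:5])cc1.COC(=O)C[C:9]#[CH:1]>>COC(=O)C[c:9]1[n:7](-c2ccc(C)cc2)[n:8][n:5][cH:1]1`. N7 is the azide nitrogen that carries the aryl ring, which bears a methyl group. N8 is the central nitrogen of the azide and N5 its terminal nitrogen. In the alkyne, C1 is the end carbon with its hydrogen, and C9 is the inner carbon, joined to a methylene group that leads on to the methyl ester. C9-C1 is drawn as a triple bond, and N8-N5 as a double bond.

As drawn, from left to right, this step is a 1,3-dipolar cycloaddition of an azide to an alkyne.

The product as drawn holds a five-membered ring. N7 bonds to C9 and N5 to C1, so the aryl ring and the ester arm stand on neighbouring ring atoms. C1 keeps its hydrogen in the drawn product. The ester group and the methyl group on the aryl ring are drawn alike on both sides.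

Energies and bond orders enter from here on, and they need their terms. For the whole account, the level is B3LYP-D3(BJ)/def2-SVP in the gas phase, the energies are given in electronic energy and a barrier is counted from the complex of the two partners, unless something else is named. In the same way, bond orders are Wiberg bond orders in the IAO basis and charges are IAO charges.

The path has a single stage. The atoms to watch along the path are the two pairs of the new bonds, N7 with C9 and N5 with C1. Near the start of the stretch, look at N7-C9 and N5-C1: once 1% of the stretch of the path in which the bonds change lies behind, the electronic energy at B3LYP-D3(BJ)/def2-SVP in the gas phase has come to 12.0 kcal/mol above the complex of the two partners; N7-C9 measures 2.53 Å (bond order 0.06), N5-C1 measures 2.45 Å (0.08).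

Where on the path does the transition state lie? 29% of the stretch of the path in which the bonds change lies before the transition state.

What do N7-C9 and N5-C1 measure at that saddle point? Once 29% of the stretch of the path in which the bonds change lies behind, the electronic energy at B3LYP-D3(BJ)/def2-SVP in the gas phase has come to 19.5 kcal/mol above the complex of the two partners; N7-C9 measures 2.28 Å (bond order 0.24), N5-C1 measures 2.08 Å (0.35).

How far have the two forming bonds come there in bond order? The two forming bonds have made 23% of their change in bond order at the transition state, on average: by that measure (under 40% early, over 60% late) it is early; where it lies on the way, in per cent of the stretch, is another measure.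

How high does that saddle point stand? The calculation finds a 19.5 kcal/mol barrier above the complex of the two partners, in electronic energy at B3LYP-D3(BJ)/def2-SVP in the gas phase. Beside it stands a 24.2 kcal/mol barrier above the complex of the two partners, in electronic energy at ωB97M-V/def2-TZVP//B3LYP-D3(BJ)/def2-SVP in the gas phase.

How far have N7-C9 and N5-C1 come near the close of the stretch? Once 98% of the stretch of the path in which the bonds change lies behind, the electronic energy at B3LYP-D3(BJ)/def2-SVP in the gas phase has come to 51.8 kcal/mol below the complex of the two partners; N7-C9 measures 1.47 Å (bond order 1.14), N5-C1 measures 1.38 Å (1.28).

The path goes on beyond the point at 98% of that stretch: the energy there is still 12.3 kcal/mol above the minimum at the product end of the path. The calculation gives a reaction energy of -64.1 kcal/mol between the minima at the two ends of the path, in electronic energy at B3LYP-D3(BJ)/def2-SVP in the gas phase.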